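`C[C@H:5](c1ccc(Br)cc1)/[CH:7]=[CH:2]\[CH:3]=[CH2:8]`

A: Start with C5 in `[CH2:8]=[CH:3]/[CH:2]=[CH:7]\[C@H:5](C)c1ccc(Br)cc1`. It carries H5, a methyl group, a bromophenyl group and a chain running through C7, C2 and C3 to a methylene end at C8. C7 and C2 are joined by a double bond, C2-C3 is a single bond, and C3 and C8 are joined by a double bond.

B: And the other starting structure, `C=C/C=C\[C@@H](C)c1ccc(Br)cc1`?

A: It has the same connectivity with the opposite configuration at C5. The two are mirror images, and either enantiomer can take either of the paths that follow.

B: Which bonds change?

A: Each path carries H5 from one end of the chain to the other. The EZ-alkenes path is drawn as `C[C@H:5](c1ccc(Br)cc1)/[CH:7]=[CH:2]\[CH:3]=[CH2:8]>>C/[C:5](c1ccc(Br)cc1)=[CH:7]\[CH:2]=[CH:3]/[CH3:8]`, and the ZZ-alkenes path as `C[C@@H:5](c1ccc(Br)cc1)/[CH:7]=[CH:2]\[CH:3]=[CH2:8]>>C/[C:5](c1ccc(Br)cc1)=[CH:7]/[CH:2]=[CH:3]\[CH3:8]`. In both, H5-C5 breaks and H5-C8 forms. C5-C7 and C2-C3 each rise to a double bond, while C7-C2 and C3-C8 each drop to a single bond.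

B: The bonds are alike on the two paths. What tells them apart?

A: The arrangement around the new double bond between C5 and C7. The EZ-alkenes product is `[CH3:8]/[CH:3]=[CH:2]\[CH:7]=[C:5](/C)c1ccc(Br)cc1`, with the bromophenyl group trans to C2 and the methyl group cis to it. The ZZ-alkenes product is `[CH3:8]/[CH:3]=[CH:2]\[CH:7]=[C:5](\C)c1ccc(Br)cc1`, with the bromophenyl group cis to C2 and the methyl group trans to it.

B: What would one guess from the structures alone?

A: The forecaster pictured a ring of the reacting atoms at the transition state, with one group on C5 turned outward and the other turned inward toward C8. It reasoned that the inward group would end up cis to C2. That would put the aryl ring inward on the ZZ-alkenes path and the methyl group inward on the EZ-alkenes path. It thought that the ring hydrogens of an inward aryl group would bump into the hydrogen on C8 and into the chain more than a methyl group would. The forecaster expected that the EZ-alkenes path would have the lower barrier. It also guessed a size for the gap between the two paths.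

B: The setting, unless another is named: electronic energy, ωB97M-V/def2-TZVP//B3LYP-D3(BJ)/def2-SVP, the gas phase, with a barrier measured from the reactant at its lowest located minimum. The blind forecast that the EZ-alkenes path would have the lower barrier does not hold: the barrier in electronic energy above the reactant at its lowest located minimum at ωB97M-V/def2-TZVP//B3LYP-D3(BJ)/def2-SVP in the gas phase on the ZZ-alkenes path, 37.7 kcal/mol, is lower than that on the EZ-alkenes path, 39.5 kcal/mol. Concerning the size of the gap, the blind forecast of 2.5 kcal/mol for the gap by which the EZ-alkenes path would lie below the other, both barriers taken in electronic energy above the reactant at its lowest located minimum at ωB97M-V/def2-TZVP//B3LYP-D3(BJ)/def2-SVP in the gas phase, came out 4.3 kcal/mol too large.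

A: The ZZ-alkenes path is favoured over the EZ-alkenes path, of the paths computed. In the calculation, the barrier in electronic energy above the reactant at its lowest located minimum at ωB97M-V/def2-TZVP//B3LYP-D3(BJ)/def2-SVP in the gas phase of the EZ-alkenes path lies 1.8 kcal/mol above that of the ZZ-alkenes path.

B: What do the two transition states look like? Take H5 between C5 and C8.

A: The charges are IAO charges and the bond orders are of Wiberg's kind, in the IAO basis, at B3LYP-D3(BJ)/def2-SVP. H5-C8 at the EZ-alkenes transition state, 1.44 Å, and H5-C5, 1.43 Å, are about the same, and at the EZ-alkenes transition state, H5-C5 and H5-C8 are about equally far along. H5-C8 at the ZZ-alkenes transition state, 1.45 Å, and H5-C5, 1.45 Å, are about the same, and at the ZZ-alkenes transition state, H5-C5 and H5-C8 are about equally far along.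

B: Where does that place them on the path?

A: The transition state is central in both paths.

B: And set side by side, including the charges?

A: The two paths are about the same in the H5-C8 distance, the H5-C5 distance, the charge on H5, the charge on C5 and the charge on C8, all at the transition state.

B: Now the products.

A: The reaction energy in electronic energy between the reactant and the product, each at its lowest located minimum at ωB97M-V/def2-TZVP//B3LYP-D3(BJ)/def2-SVP in the gas phase on the ZZ-alkenes path, -4.9 kcal/mol, and that on the EZ-alkenes path, -4.7 kcal/mol, are about the same.

B: And the barriers at the level of the geometries?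

A: The barrier in electronic energy above the reactant at its lowest located minimum at B3LYP-D3(BJ)/def2-SVP in the gas phase on the ZZ-alkenes path, 33.3 kcal/mol, is lower than that on the EZ-alkenes path, 35.7 kcal/mol.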